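`C[C:3]1(C)[O:8][CH:5]=[C:7]1C(=O)C(F)(F)F>>C[C:3](C)=[C:7](C(=O)C(F)(F)F)[CH:5]=[O:8]`

`C[C:3]1(C)[O:8][CH:5]=[C:7]1c1ccc([N+](=O)[O-])cc1>>C[C:3](C)=[C:7](c1ccc([N+](=O)[O-])cc1)[CH:5]=[O:8]`

The two reactions shown share their class: either one, taken from left to right as drawn, is a four-electron ring opening of a 2H-oxete.

The trifluoroacetyl member and the 4-nitrophenyl member differ in the group on C7: a trifluoroacetyl group, attached through its carbonyl carbon, in the one, and a 4-nitrophenyl group, attached through a ring carbon, in the other. The left-hand side of each reaction is a four-membered ring of one oxygen and three carbons. In that ring O8 links C3 and C5, C3 carries two methyl groups and is bonded to C7, and C5 carries one hydrogen and a double bond to C7. The right-hand side of each reaction is an open-chain molecule: C7 is a branch point carrying C5, C3 and the varied group, C5 is an aldehyde carbon bearing O8, and C3 bears the two methyl groups. O8-C3 breaks, and the ring is gone. C7-C3 rises to a double bond, O8-C5 rises to a double bond, and C5-C7 drops to a single bond. The varied group stands on C7 on both sides, directly on an atom whose bonds change: on the left-hand side C7 is a ring atom double-bonded to C5, and on the right-hand side it is double-bonded to C3. The trifluoromethyl group of the one member and the nitro group of the other lie further off from C7.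

Either member's reaction energy is a difference between the reactant and the product, each at its lowest located minimum: right-hand side less left-hand side; the same structures, those optimised in the gas phase, are used in both media; two reaction energies within 1.0 kcal/mol of each other are too close to call; otherwise the more negative one is named as the lower; what is compared throughout is the electronic reaction energy at B3LYP-D3(BJ)/def2-SVP.

The trifluoroacetyl member has a reaction energy of -13.3 kcal/mol in the gas phase, the 4-nitrophenyl member one of -17.4 kcal/mol: a difference of 4.1 kcal/mol, and the 4-nitrophenyl member lies lower.

Taken in a conductor-like polarizable continuum model of acetonitrile, the reaction energy is -13.4 kcal/mol in the trifluoroacetyl member's case and -17.4 kcal/mol in the 4-nitrophenyl member's, so that the 4-nitrophenyl member lies 4.0 kcal/mol lower.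

On paper, the 4-nitrophenyl member's reaction forwards and the trifluoroacetyl member's backwards add up to an exchange, whose energy is the 4-nitrophenyl member's reaction energy less the trifluoroacetyl member's.

As the medium changes, the trifluoroacetyl member's reaction energy shifts by -0.1 kcal/mol, the 4-nitrophenyl member's by 0.0 kcal/mol; the difference reads -4.1 kcal/mol in the gas phase and -4.0 kcal/mol in the conductor-like model of acetonitrile and so changes by 0.1 kcal/mol.

Within the class (368 counted pairs from 264 reactions), a reaction energy shifts by 1.0 kcal/mol in the median, a difference by 0.6 kcal/mol (sizes only); eight in ten differences change by 1.1 kcal/mol at most; a lower member can be named in the gas phase in 303 pairs: in the conductor-like model of acetonitrile the same member is lower in 289, the other in none, and the call is too close in 14; this pair was itself counted.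

For one more pair from the class, no correction is applied: the difference in the gas phase is taken over in the conductor-like model of acetonitrile, and eight times out of ten that misses by 1.1 kcal/mol or less; in 289 of the 303 ranked pairs the lower member stays the same; single reaction energies are shifted more, but less than twice as much: 1.0 kcal/mol against 0.6 kcal/mol in the median; the counts compare one setting with the other and give no verdict on the continuum model.

Held against that rule, this pair's difference changes by 0.1 kcal/mol, within the rule's 1.1 kcal/mol; the ranking is the same both times: the 4-nitrophenyl member lies lower in the gas phase and in the conductor-like model of acetonitrile.

How often such an estimate holds was counted on some computed cases of the class; for further cases it may hold less often.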